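On seeing `CCC[N-:5]/[N+:2](C)=[N:8]/C.C[C:9]#[CH:3]>>CCC[N:5]1[N:2](C)[N:8](C)[C:9](C)=[CH:3]1`, the forecaster reasoned that the chain of three nitrogens would be electron rich, with a high-lying occupied orbital. As drawn, from left to right, this step is a 1,3-dipolar cycloaddition of an azimine to an alkyne. Partner A is `CCC[N-:5]/[N+:2](C)=[N:8]/C`, which bears N2, N5 and N8, and partner B is `[CH:3]#[C:9]C`, which bears C3 and C9.

Reading the drawing for my own notes: N5 and N8 are the two ends of the chain, and N2 stands in the middle. N5 carries the propyl group and the formal negative charge, N2 carries a methyl group and the formal positive charge, and N8 carries a methyl group and is double bonded to N2. Partner B brings a triple bond between C9 and C3. C3 is the alkyne end with the hydrogen, and C9 is the end with the methyl group. As drawn, N5 goes to C3 and N8 goes to C9. N8-C9 and N5-C3 are the two new bonds, and they close a five-membered ring of N5, N2, N8, C9 and C3. N8-N2 drops to a single bond. In the product, C9 and C3 are joined by a double bond.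

The forecaster expected electron donation from partner A into partner B to dominate the pairing. It reasoned that C3 should be the more accessible and more electrophilic end of partner B, though it was probably mistaken about the polarity, as C3 is the more electron-rich end of this alkyne. It reasoned that the methyl group on C9 would shield that carbon and push electron density toward it, but the second part is probably mistaken too, as the methyl group shifts pi density toward C3. In the forecaster's view N5 would be the more nucleophilic terminus and would pair with C3, while N8 would pair with C9. The forecaster concluded that N5-C3 should be noticeably shorter than N8-C9. The forecaster judged partner A to be comparatively unstabilised, and it expected that to ease the climb from the complex. It expected the positive charge on N2 and the pi bonds lost to keep a barrier in place. It also expected a central transition state.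

Questions for the calculation, in order: how long are the two new bonds at the saddle point, how high is the barrier, and what does the saddle point look like?

Now the computed saddle point. It has a single imaginary frequency of 381i cm-1, and the path runs in one stage. Start with the bond to the methyl-bearing alkyne carbon: the optimised structure has an N8-C9 distance of 2.21 Å at the transition state. The forecast of 2.38 Å for N8-C9 proved 0.17 Å too long. At the hydrogen-bearing alkyne end, the same structure has an N5-C3 distance of 2.10 Å. The forecast of 2.15 Å for N5-C3 proved 0.05 Å too long, which counts as a hit. For scale, the path ends with an N8-C9 distance of 1.42 Å at the product end of the path and an N5-C3 distance of 1.42 Å.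

Energy comes next. What follows is electronic energy at ωB97M-V/def2-TZVP on geometries from B3LYP-D3(BJ)/def2-SVP in the gas phase, with each barrier counted from the complex of the two partners, wherever nothing else is named. Begin with what each partner pays to reach its shape at the saddle point: the electronic distortion energy of partner B at B3LYP-D3(BJ)/def2-SVP in the gas phase, 11.1 kcal/mol, is smaller than that of partner A, 22.9 kcal/mol. With the interaction of the distorted partners included, the 22.9 kcal/mol of electronic energy to distort partner A, the 11.1 kcal/mol of electronic energy to distort partner B and the electronic interaction energy of -10.6 kcal/mol between them add up to the barrier of 23.4 kcal/mol in electronic energy above the separated molecules at B3LYP-D3(BJ)/def2-SVP in the gas phase. Back on the home scale, the climb comes out as a 21.2 kcal/mol barrier in electronic energy above the complex of the two partners at ωB97M-V/def2-TZVP//B3LYP-D3(BJ)/def2-SVP in the gas phase. The blind forecast of 14.0 kcal/mol for the barrier in electronic energy above the complex of the two partners at ωB97M-V/def2-TZVP//B3LYP-D3(BJ)/def2-SVP in the gas phase proved 7.2 kcal/mol too low. Across the whole path, the calculation has a -46.3 kcal/mol reaction energy in electronic energy between the minima at the two ends of the path at ωB97M-V/def2-TZVP//B3LYP-D3(BJ)/def2-SVP in the gas phase.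

Last comes the look of the saddle point. By bond order is meant the Wiberg bond order in the IAO basis, by charge the IAO charge, at B3LYP-D3(BJ)/def2-SVP. The two new bonds stand at N8-C9 with a bond order of 0.31 at the transition state and N5-C3 with a bond order of 0.36. The bonds of the chain and the alkyne show N8-N2 with a bond order of 1.30, N5-N2 with a bond order of 1.30 and C9-C3 with a bond order of 2.47. N8-C9 stands at 29% of its change in bond order, and N5-C3 stands at 34% of its change in bond order. The same point carries a synchronicity of 0.93 at the transition state. The two forming bonds have made 32% of their change in bond order on average at the transition state. The blind forecast that the transition state would be central does not hold: the transition state is early.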